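`C[Si:3](C)(C)[N:2](c1ccccc1F)[CH:5]=[O:9]>>C[Si:3](C)(C)[O:9]/[CH:5]=[N:2]/c1ccccc1F`

`C[Si:3](C)(C)[N:2](c1ccc(C#N)cc1)[CH:5]=[O:9]>>C[Si:3](C)(C)[O:9]/[CH:5]=[N:2]/c1ccc(C#N)cc1`

Read from left to right, both reactions drawn here are of one class: each is a 1,3-shift of a silyl group from nitrogen to oxygen.

Common to both reactions is the reacting core: a formamide whose nitrogen, N2, carries a trimethylsilyl group through Si3 and an aryl group, and whose carbonyl unit is made up of C5 and O9, with one hydrogen on C5. The 2-fluorophenyl member and the 4-cyanophenyl member each start from such a molecule, and the bond changes are the same in both. The Si3-O9 bond forms and the Si3-N2 bond breaks. The N2-C5 bond rises to a double bond, and the C5-O9 bond drops to a single bond. The three methyl groups stay on Si3, and the hydrogen stays on C5. The one group that differs is the aryl group on N2, an atom that loses its bond to Si3. In the 2-fluorophenyl member, this group is a six-membered ring with a fluorine atom on the ring carbon next to the one bonded to N2. In the 4-cyanophenyl member, it is a six-membered ring with a cyano group on the ring carbon opposite the one bonded to N2. Neither substituent stands on a reacting atom, and each ring is drawn unchanged from reactant to product. Each product is a silyl formimidate: Si3 is bonded to O9, O9 to C5, and C5 to N2 by a double bond, with the member's aryl group still on N2.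

No lower barrier is named where the two lie within 1.0 kcal/mol; the zero of both barriers is the reactant at its lowest located minimum; both levels use one set of geometries, optimised at B3LYP-D3(BJ)/def2-SVP; the barriers are given in electronic energy, in the gas phase. The 2-fluorophenyl member comes to a barrier of 21.2 kcal/mol at B3LYP-D3(BJ)/def2-SVP, the 4-cyanophenyl member to one of 19.6 kcal/mol; the gap is 1.6 kcal/mol, and the lower barrier is the 4-cyanophenyl member's. The 2-fluorophenyl member's barrier stands at 19.1 kcal/mol and the 4-cyanophenyl member's at 18.2 kcal/mol at ωB97M-V/def2-TZVP: 0.9 kcal/mol apart, and so too close to call. The change from B3LYP-D3(BJ)/def2-SVP to ωB97M-V/def2-TZVP moves the 2-fluorophenyl member's barrier by -2.1 kcal/mol and the 4-cyanophenyl member's by -1.4 kcal/mol: the gap (the 4-cyanophenyl member's barrier less the 2-fluorophenyl member's) goes from -1.6 kcal/mol to -0.9 kcal/mol and so moves by 0.7 kcal/mol. Over 244 counted pairs, made of 171 reactions of this class, the same change of level moves a barrier by 2.1 kcal/mol in the median and a pair's gap by 0.4 kcal/mol, sizes without sign; eight of ten gaps move by 0.8 kcal/mol or less; among the 162 pairs with a called gap at B3LYP-D3(BJ)/def2-SVP the order is the same at ωB97M-V/def2-TZVP for 134, the other way round for none and too close to call for 28; this pair is one of those counted. For a further pair of this class, take the gap at B3LYP-D3(BJ)/def2-SVP as the estimate of the gap at ωB97M-V/def2-TZVP, usually to within 0.8 kcal/mol; against a gap's 0.4 kcal/mol, a barrier's own median move is 2.1 kcal/mol: twice as much or more; what is counted is what the change of level does to a pair's gap, not the error of either level. Here the gap moves by 0.7 kcal/mol, which is within the allowance of 0.8 kcal/mol; the pair's order, called at B3LYP-D3(BJ)/def2-SVP, comes too close to call at ωB97M-V/def2-TZVP.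

How often such an estimate holds was counted on some computed cases of the class; for further cases it may hold less often.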